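The phenylsulfonyl member is drawn as `O=S(=O)(c1ccccc1)[CH:8]=[N+:2]=[N-:9].FC(F)[C:5]#[CH:3]>>O=S(=O)(c1ccccc1)[C@@H:8]1[N:2]=[N:9][CH:3]=[C:5]1C(F)F`, and the phenyl member as `c1ccc([CH:8]=[N+:2]=[N-:9])cc1.FC(F)[C:5]#[CH:3]>>FC(F)[C:5]1=[CH:3][N:9]=[N:2][C@H:8]1c1ccccc1`.

One class holds both reactions shown: taken from left to right as drawn, either one is a 1,3-dipolar cycloaddition of a diazo compound to an alkyne.

In both reactions the same alkyne stands on the left-hand side, with a hydrogen on C3 and a difluoromethyl group on C5. Beside it stands a diazo compound whose chain runs C8, N2, N9, with one hydrogen on C8, a formal positive charge on N2 and a formal negative charge on N9. The right-hand side of each reaction is one neutral molecule, a ring of five atoms in the sequence C8, N2, N9, C3, C5. Two bonds are new there, C8-C5 and N9-C3, and they close this ring. No bond between labelled atoms is gone. C8-N2, a double bond on the left-hand side, is a single bond on the right-hand side. C5-C3, a triple bond on the left-hand side, is a double bond on the right-hand side. The formal charges on N2 and N9 are absent from the right-hand side. The one group that is changed stands on C8, an atom whose bonds change, on both sides of each reaction. In the phenyl member a phenyl ring is bonded to C8 through one of its carbons. In the phenylsulfonyl member a sulfur atom is bonded to C8, and that sulfur carries two oxygens and the phenyl ring.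

Both reaction energies are defined alike: the difference between the separate, relaxed molecules of the two sides, with the left-hand side subtracted; lower means more negative or less positive, and a lower member is named only where the two differ by more than 1.0 kcal/mol; neither kind of energy has structures of its own: structures and harmonic frequencies are those of B3LYP-D3(BJ)/def2-SVP; only the kind of energy changes; level and medium stay B3LYP-D3(BJ)/def2-SVP and the gas phase; the conditions behind a free energy are an ideal gas at 1 atm for each molecule, and 298.15 K; both reactions join two molecules into one; the entropy lost with the free motion of two molecules enters only the free energy, with a plus sign.

The phenylsulfonyl member's reaction energy in electronic energy amounts to -61.5 kcal/mol, the phenyl member's to -54.0 kcal/mol; the phenylsulfonyl member's reaction energy is the lower of the two, by 7.5 kcal/mol.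

In free energy the phenylsulfonyl member shows a reaction energy of -42.9 kcal/mol, the phenyl member one of -36.3 kcal/mol: the phenylsulfonyl member is lower in reaction energy by 6.6 kcal/mol.

The difference, the phenyl member's reaction energy less the phenylsulfonyl member's, is itself a reaction energy: that of a formal exchange, the phenyl member's reaction run forwards and the phenylsulfonyl member's run backwards.

On going from electronic energy to free energy the reaction energy of the phenylsulfonyl member shifts by +18.6 kcal/mol, the one of the phenyl member by +17.7 kcal/mol; the difference between the two changes by 0.9 kcal/mol, from +7.5 kcal/mol to +6.6 kcal/mol.

In this class, where 329 pairs of 315 reactions are counted, by size, reaction energies shift by 17.5 kcal/mol in the median and differences change by 0.5 kcal/mol; eight in ten differences change by no more than 1.3 kcal/mol; of 261 pairs with a lower member in electronic energy, that member is still the lower in free energy in 231, the other one in none, and the call is too close in 30; this pair is part of that count.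

For a pair of the class that was not counted, estimate the difference in free energy by the one in electronic energy; eight times out of ten the two lie within 1.3 kcal/mol; in 231 of the 261 ranked pairs the lower member stays the same; single reaction energies are shifted at least twice as much, 17.5 kcal/mol against 0.5 kcal/mol in the median; the accuracy of the harmonic treatment is not what these counts test.

In this pair the difference changes by 0.9 kcal/mol, within the rule's 1.3 kcal/mol; in electronic energy as in free energy, the lower reaction energy belongs to the phenylsulfonyl member.

How often such an estimate holds was counted on some computed cases of the class; for further cases it may hold less often.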